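The bonds to make and break stand in the labelled reaction `C/[CH:6]=[C:7](\N)[CH:3](C)[CH:9]=O>>C[CH:6]1[C:7](N)([CH:9]=O)[CH:3]1C`: C3-C6 and C7-C9 form, and C3-C9 breaks. The steps of its class are taken from two public data sets and computed anew: those in which the same pattern of bonds between the same elements forms, breaks and changes in order. C7-C6 drops to a single bond in the same step. The starting molecule is an open chain, and its one carbon-carbon double bond joins C6 and C7. That end of the chain is an enamine. C6 carries a methyl group and a hydrogen. C7 carries an amino group and has C3 as its other neighbour. C3 is a saturated carbon with a hydrogen, a methyl group and the aldehyde carbon C9 on it. C9 is held to the chain by C3-C9 alone, and it bears its own hydrogen and its oxygen. The formyl group starts on C3, next door to the carbon with the amino group. Four carbons take part: C3, C6, C7 and C9. C3 gives up C9 and takes on C6 as a neighbour. C9 changes its carbon partner from C3 to C7 and keeps its oxygen and hydrogen. The amino group stays on C7, each methyl group stays on its carbon, and every hydrogen stays where it is drawn, so reactant and product are isomers. At the saddle point the reacting atoms form a ring of four atoms. The product is a cyclopropane: the new C3-C6 bond closes a three-membered ring of C3, C6 and C7, and C7 now bears both the amino group and the formyl group. Gas phase, electronic energies, barriers from the minimum at the reactant end of the path; the geometries come from B3LYP-D3(BJ)/def2-SVP. This step's barrier is 68.0 kcal/mol at M06-2X/def2-TZVP and 68.4 kcal/mol at ωB97M-V/def2-TZVP: it moves by +0.4 kcal/mol. That move has a median of +0.8 kcal/mol in its class (256 steps computed alike) and runs from -0.4 kcal/mol to +2.1 kcal/mol in eight of ten: this step lies inside that span. Add the class's median to a barrier at M06-2X/def2-TZVP: in eight of ten or more of these steps the sum lay within 1.3 kcal/mol of the barrier at ωB97M-V/def2-TZVP; on a next step of the class allow for as much. This step's own sum, 68.8 kcal/mol, misses its barrier at ωB97M-V/def2-TZVP by 0.4 kcal/mol: within the allowance; with nothing added the two barriers lie 0.4 kcal/mol apart; this step is itself among the 256 steps counted.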